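`C[C:8]#[C:2]C.C1CC1O[BH:1]OC1CC1`

Groups first. Each alkyne carbon, C8 and C2, carries one methyl group, and boron B1 carries H1 plus two oxygens, each oxygen leading on to a three-membered carbon ring. The step as drawn: `C[C:8]#[C:2]C.C1CC1O[BH:1]OC1CC1>>C/[C:8](=[CH:2]\C)[B:1](OC1CC1)OC1CC1`. The step drawn here, read from left to right, is a hydroboration of an alkyne by a free monomeric borane, boron and hydrogen adding to one side over four centres. The alkyne is a four-carbon chain with the triple bond C8-C2 in its middle, and the borane has three neighbours on boron: H1 and the two oxygens. Both ends of the alkyne carry the same group, so putting boron on C8 and hydrogen on C2 is a matter of labels. Two bonds form and one breaks: C8-B1 forms, C2-H1 forms, B1-H1 breaks, and C8-C2 goes from triple to double. New in the product: C8 now bears boron beside its methyl group, C2 bears the former H1 beside its methyl group, and the two methyl groups are cis across the double bond as drawn. Barriers from the separated molecules, in electronic energy, in the gas phase, on geometries optimised at B3LYP-D3(BJ)/def2-SVP. +1.7 kcal/mol: by so much this step's barrier moves from B3LYP-D3(BJ)/def2-SVP, 26.9 kcal/mol, to ωB97M-V/def2-TZVP, 28.6 kcal/mol. The 67 steps of its class computed alike show +1.5 kcal/mol in the median for that change, eight of ten between +1.0 kcal/mol and +2.9 kcal/mol: this step lies inside that span. Add the class's median to a barrier at B3LYP-D3(BJ)/def2-SVP: in eight of ten or more of these steps the sum lay within 1.4 kcal/mol of the barrier at ωB97M-V/def2-TZVP; on a next step of the class allow for as much. On this step itself the barrier at B3LYP-D3(BJ)/def2-SVP lies 1.7 kcal/mol from the one at ωB97M-V/def2-TZVP; the median added brings it to 28.4 kcal/mol, 0.2 kcal/mol away: within the allowance. The 67 steps counted do not include this step.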